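Before anything changes, the reactant side holds two molecules: a small dipole in which a methylene carbon is doubly bonded to a protonated, formally positive nitrogen that carries a formally negative oxygen, and propene. The labelled reaction is `[O-:7][NH+:1]=[CH2:8].C=[CH:5]C>>C=[C:5](C)[O:7][NH:1][CH3:8]`. As drawn, C8-H5 forms, C5-O7 forms, and C5-H5 breaks, and the reacting atoms form a ring of five atoms at the transition state. In the naming used from here on, partner A is `[CH2:8]=[NH+:1][O-:7]`, which bears N1, O7 and C8, and partner B is `C=[CH:5]C`, which bears C5 and H5. In the calculation, at the reactant end of the path the two partners lie side by side in one complex.

The Wiberg bond orders (IAO basis, at B3LYP-D3(BJ)/def2-SVP) of the bonds that change, each at the reactant end of the path, at the transition state and at the product end: C8-H5 0.00, 0.43, 0.95; C5-O7 0.02, 0.49, 1.06; C5-H5 0.94, 0.52, 0.00; C8-N1 1.60, 1.24, 1.03; N1-O7 1.33, 1.18, 0.96. The synchronicity at the transition state is 1.00: it is counted only over the bonds that form or break (C8-H5, C5-O7 and C5-H5), not over those that only change their order, and 1 would mean that all of them have gone through the same share of their change in bond order. The hydrogen H5 leaves the inner alkene carbon of partner B while both ends of partner A take up new bonds, and each molecule has to be bent out of its resting shape on the way: to reach its shape at the transition state partner A needs 31.7 kcal/mol of electronic energy and partner B 28.0 kcal/mol at B3LYP-D3(BJ)/def2-SVP in the gas phase: the larger part of the distortion is partner A's. Against that cost the computed saddle point sets an electronic interaction energy of -19.1 kcal/mol between the two distorted partners at the transition state at B3LYP-D3(BJ)/def2-SVP in the gas phase.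

In e, and once more in the order reactant end of the path, transition state, product end, the named atoms bear these IAO charges, at B3LYP-D3(BJ)/def2-SVP: N1 0.18, -0.02, -0.20; C8 -0.27, -0.25, -0.28; H5 0.14, 0.11, 0.11; C5 -0.08, 0.04, 0.22; O7 -0.48, -0.37, -0.26. N1 is the central atom of partner A, drawn with a formal positive charge between the methylene carbon C8 and the oxygen O7; on the way to the transition state N1 has become more negative by 0.20 e: the largest such shift among the named atoms. C5 is the propene carbon that bears the methyl group and H5, and O7 is the terminal oxygen drawn with a formal negative charge; on the way to the transition state C5 and O7 have become more positive by 0.12 e and 0.11 e: the two largest such shifts among the named atoms. Added up over the changing bonds that end at one atom, the Wiberg orders at the reactant end of the path, at the transition state and at the product end come to: N1 (C8-N1 and N1-O7): 2.93, 2.42, 1.99, at the transition state neither lowest nor highest by as much as 0.10; C5 (C5-O7 and C5-H5): 0.96, 1.01, 1.06, at the transition state neither lowest nor highest by as much as 0.10; O7 (C5-O7 and N1-O7): 1.35, 1.67, 2.02, at the transition state neither lowest nor highest by as much as 0.10. For the passage of H5 to C8 and the closing of C5-O7 in the same step, the calculation gives a barrier of 46.8 kcal/mol in electronic energy above the separated molecules at ωB97M-V/def2-TZVP//B3LYP-D3(BJ)/def2-SVP in the gas phase.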